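Start with the drawings. One molecule is the chlorinated ring ketone `O=C1CCC[CH:6]=[C:9]1Cl`, a ring of six atoms. Its C9 carries the chlorine and sits right next to the carbonyl carbon, while C6 carries one hydrogen. The other molecule is a nitrile oxide, `[O-:8][N+:3]#[C:5]C(F)(F)F` in one member and `C=C[C:5]#[N+:3][O-:8]` in the other. The group on C5 is the one thing that differs: a trifluoromethyl group in the first member and a vinyl group in the second. That group stands directly on a reacting atom. The new bonds are C5-C9 and O8-C6, and the ring that closes holds C5, N3, O8, C6 and C9. C9-C6 drops to a single bond, and C5-N3 drops from a triple to a double bond. In the product, C9 keeps its chlorine and is now joined to C5.

From the structures alone, the forecaster expected the vinyl group to give up conjugation as the dipole bends. It reasoned that this loss would add to the cost of the bending. The forecaster thought the vinyl group would also dilute the orbital density on C5 that has to overlap with C9. The trifluoromethyl group would do neither of these things, since it cannot conjugate. The forecaster concluded that the trifluoromethyl member would have the lower barrier and guessed a size for the gap.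

Barriers are counted from the separated molecules; unless something else is named they are given in electronic energy, in the gas phase, at ωB97M-V/def2-TZVP//B3LYP-D3(BJ)/def2-SVP.

The blind forecast that the trifluoromethyl member would have the lower barrier does not hold: the barrier in electronic energy above the separated molecules at ωB97M-V/def2-TZVP//B3LYP-D3(BJ)/def2-SVP in the gas phase for the vinyl member, 10.7 kcal/mol, is lower than that for the trifluoromethyl member, 12.3 kcal/mol.

On the size of the gap, the blind forecast of 2.0 kcal/mol for the gap by which the trifluoromethyl member would lie below the other, both barriers taken in electronic energy above the separated molecules at ωB97M-V/def2-TZVP//B3LYP-D3(BJ)/def2-SVP in the gas phase, came out 3.6 kcal/mol too large.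

With the vinyl group on C5 in place of the trifluoromethyl group, the barrier in electronic energy above the separated molecules at ωB97M-V/def2-TZVP//B3LYP-D3(BJ)/def2-SVP in the gas phase of the vinyl member lies 1.6 kcal/mol below that of the trifluoromethyl member.

Now the two transition states. Bond orders are Wiberg bond orders in the IAO basis and charges are IAO charges, at B3LYP-D3(BJ)/def2-SVP. The transition state is early in both members.

The group stands on C5. The bond to ask about next is C5-C9, along with the two carbons of the old double bond. The two members are about the same in the share of its change in bond order that C5-C9 has made, the charge on C9 and the charge on C6, all at the transition state.

The other end of the dipole brings in O8-C6. The share of its change in bond order that O8-C6 has made at the transition state of the vinyl member, 32%, is larger than that at the transition state of the trifluoromethyl member, 26%. Within the vinyl member, at the transition state of the vinyl member, O8-C6 and C5-C9 are about equally far along.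

Then the atoms of the dipole itself. At the carbon that carries the changed group, the charge on C5 at the transition state of the vinyl member, 0.07 e, is more positive than that at the transition state of the trifluoromethyl member, -0.03 e. At the oxygen, the charge on O8 at the transition state of the trifluoromethyl member, -0.28 e, is more positive than that at the transition state of the vinyl member, -0.31 e.

The step ends in the closed, fused ring, and the reaction energy in electronic energy between the separate, relaxed molecules of the two sides at ωB97M-V/def2-TZVP//B3LYP-D3(BJ)/def2-SVP in the gas phase for the trifluoromethyl member, -48.8 kcal/mol, is lower than that for the vinyl member, -45.8 kcal/mol.

Finally, the same two transition states can be read at the level of the geometries, where the barrier in electronic energy above the separated molecules at B3LYP-D3(BJ)/def2-SVP in the gas phase for the vinyl member, 6.3 kcal/mol, is lower than that for the trifluoromethyl member, 7.7 kcal/mol.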